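A: Take the reactant end of the path, `C[C:1](/[CH:2]=[N:9]/c1ccoc1)=[N+:7]=[N-:3]`. C1 carries the methyl group and belongs to the diazo unit of C1, N7 and N3. N7 bears the formal positive charge and N3 the formal negative one.

B: And the other arm on C1?

A: C1 is bonded to C2, a carbon with one hydrogen, and C2 is double-bonded to N9. N9 carries the furan ring through one of its carbons.

B: What stands on the right-hand side?

A: It is `C[c:1]1[cH:2][n:9](-c2ccoc2)[n:3][n:7]1`. The step drawn here, read from left to right, is a ring closure of an alpha-diazoimine to a 1,2,3-triazole.

B: Which bond has to form?

A: N9-N3 forms. The drawn product has a five-membered ring, with the methyl group on one ring carbon and the furan ring on a ring nitrogen.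

B: What else differs in the drawing?

A: Written with localised bonds, C2-C1 rises to a double bond, and N9-C2 and C1-N7 each drop to a single bond.

B: And the furan ring?

A: It is drawn alike on both sides, and so is the methyl group.

B: Which terms do we use for the numbers?

A: The setting, unless another is named: electronic energy, B3LYP-D3(BJ)/def2-SVP, the gas phase, with a barrier measured from the minimum at the reactant end of the path. For the bonds, bond orders are Wiberg bond orders in the IAO basis and charges are IAO charges. Along the path the bonds change in one stage.

B: Where does the transition state lie?

A: The transition state is reached at 32% of the stretch of the path in which the bonds change.

B: What do N9 and N3 show there?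

A: For this pair of atoms, the point at 32% of the stretch of the path in which the bonds change has an electronic energy at B3LYP-D3(BJ)/def2-SVP in the gas phase of 7.2 kcal/mol above the minimum at the reactant end of the path, with 2.25 Å for N9-N3 (bond order 0.32).

B: How high is the barrier?

A: The step has a barrier that comes to 7.2 kcal/mol in electronic energy above the minimum at the reactant end of the path at B3LYP-D3(BJ)/def2-SVP in the gas phase. Beside it stands a barrier that comes to 9.2 kcal/mol in electronic energy above the minimum at the reactant end of the path at ωB97M-V/def2-TZVP//B3LYP-D3(BJ)/def2-SVP in the gas phase.

B: How far has the bond change come at the transition state?

A: Judged by how far the bond change has come at the transition state, 22% (under 40% early, over 60% late), the transition state is early; the per cent of the stretch says where it lies on the way, which is another measure.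

B: At what point is the change in N9-N3 at its midpoint?

A: N9-N3 has made half of its change by 62% of the stretch of the path in which the bonds change.

B: What does N9-N3 look like further along?

A: Follow N9 and N3 once more: the point at 77% of the stretch of the path in which the bonds change has an electronic energy at B3LYP-D3(BJ)/def2-SVP in the gas phase of 0.3 kcal/mol below the minimum at the reactant end of the path, with 1.70 Å for N9-N3 (bond order 0.86). The point at 77% of that stretch is not the path's end: its energy stands 19.2 kcal/mol above the minimum at the product end of the path. The step carries a reaction energy that comes to -19.5 kcal/mol in electronic energy between the minima at the two ends of the path at B3LYP-D3(BJ)/def2-SVP in the gas phase.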